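Notes to self on the tert-butyl shift. Start with what the forecaster had: the two structures, the list of bonds that change, the level and the medium. It could not see a single number from the calculation: no energy, no length at the saddle point, no bond order. The reaction as drawn is `C[C:4](C)(C)[C:5](=O)[CH:1]=[C:2]=N>>[H]/N=[C:2](\[CH:1]=[C:5]=O)[C:4](C)(C)C`.

Reading the drawing: in the reactant C4, the central carbon of the tert-butyl group, is bonded to the carbonyl carbon C5. C5 is bonded to C1, C1 is double-bonded to C2, and C2 carries the nitrogen at the end of the chain. In the product C4 sits on C2, and C5 still carries its oxygen. C4-C5 breaks and C4-C2 forms, while C5-C1 rises to a double bond and C1-C2 drops to a single bond. At the transition state the reacting atoms C4, C5, C1 and C2 make a ring of four atoms.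

Now the forecast. The forecaster reasoned that a saturated carbon had to leave one carbon and approach another through a ring-like geometry. It thought that this would be costly. It reasoned that a migrating carbon with no lone pair or pi system should do nothing to ease the bridging arrangement. It thought that a tertiary carbon should carry positive charge well and should help somewhat. The forecaster concluded that the cost should outweigh this help.

For the shape of the saddle point, the forecaster judged that the step would swap one cumulene for another of similar stability. It reasoned that the step should therefore be close to thermoneutral. It thought that the transition state should be central. Both C4-C5 and C4-C2 were expected to be stretched by similar amounts at that point. C4-C2 was expected to be marginally shorter than C4-C5.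

Over to the calculation, and the convention for energies: energies are given in electronic energy at B3LYP-D3(BJ)/def2-SVP in the gas phase, unless something else is named, and a barrier is counted from the minimum at the reactant end of the path. How high is the climb over the four-membered ring? The calculation gives a 69.1 kcal/mol barrier in electronic energy above the minimum at the reactant end of the path at B3LYP-D3(BJ)/def2-SVP in the gas phase. The blind forecast of 31.0 kcal/mol for the barrier in electronic energy above the minimum at the reactant end of the path at B3LYP-D3(BJ)/def2-SVP in the gas phase came out 38.1 kcal/mol too low. Next comes a reaction energy of -2.3 kcal/mol in electronic energy between the minima at the two ends of the path at B3LYP-D3(BJ)/def2-SVP in the gas phase.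

On to the geometry, taking the breaking bond C4-C5 to begin with. The optimised structures have a C4-C5 distance of 1.55 Å at the reactant end of the path and a C4-C5 distance of 2.33 Å at the transition state. The forecast of 2.10 Å for C4-C5 came out 0.23 Å too short.

The new bond C4-C2 has a C4-C2 distance of 1.54 Å at the product end of the path and a C4-C2 distance of 2.30 Å at the transition state. The forecast of 2.08 Å for C4-C2 came out 0.22 Å too short.

How far have the bonds got at the saddle point? For reading that: bond orders are Wiberg bond orders in the IAO basis and charges are IAO charges. The two bonds to C4 show a C4-C2 bond order of 0.33 at the transition state and a C4-C5 bond order of 0.30. The bonds of the chain stand at a C5-C1 bond order of 1.38 and a C1-C2 bond order of 1.31. Along the reaction coordinate, the path has a single stage. C4-C2 has made 34% of its change in bond order at the transition state, while C4-C5 has made 68% of its change in bond order. C4-C5 is further along than C4-C2 at the transition state. The two forming and breaking bonds have made 51% of their change in bond order on average at the transition state. The shift has a synchronicity of 0.66 at the transition state. The blind forecast that the transition state would be central holds: the transition state is central.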